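Read the groups at the reacting atoms straight off the drawing with me: `CC[C:2]#[N+:6][N-:7]C.CCS(=O)(=O)[C:4]#[N:5]>>CCS(=O)(=O)[c:4]1[n:7](C)[n:6][c:2](CC)[n:5]1`.

The step drawn here, read from left to right, is a 1,3-dipolar cycloaddition of a nitrile imine to a cyano group.

What do you have on the left? One molecule is a chain of three reacting atoms, C2, N6 and N7. An ethyl group sits on C2 and a methyl group sits on N7. C2-N6 is drawn as a triple bond, and the formal charges stand as plus on N6 and minus on N7. Its partner carries an ethylsulfonyl group on C4, and N5-C4 is drawn as a triple bond, with N5 at the open end of the cyano group.

And on the right? You have one molecule, with a five-membered ring of three nitrogens and two carbons, and no formal charge anywhere. Which bonds are new? C2-N5 forms and N7-C4 forms: two bonds, each joining one molecule to the other. Which are gone? No link between two atoms vanishes, but C2-N6 and N5-C4, triple bonds on the left, stand as ring bonds on the right. Where do the groups end up? The methyl group on N7 and the ethylsulfonyl group on C4 now sit on neighbouring ring atoms, and N5 stands between C2 and C4.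

In this class two molecules become one; a reaction energy here is the product side's energy less the reactant side's, taken between the separate, relaxed molecules of the two sides; a single level serves throughout, B3LYP-D3(BJ)/def2-SVP in the gas phase, for geometries and harmonic frequencies too; each species counts as an ideal gas at 1 atm, 298.15 K. This step's reaction energy is -98.5 kcal/mol in electronic energy and -78.7 kcal/mol in free energy: a correction of +19.8 kcal/mol. The entropy term alone comes to +15.7 kcal/mol: the product is one molecule where two moved and turned freely, and that motion is now vibration; beside the entropy term stands +4.1 kcal/mol of zero-point energy and thermal enthalpy. Class aside, over 22,021 computed steps in which two molecules become one, none larger than 28 non-hydrogen atoms, around a median of +18.1 kcal/mol, four in five of the corrections lie from +16.1 kcal/mol to +19.7 kcal/mol; a step of an unknown class can go by this: add 18.1 kcal/mol to its electronic reaction energy, give or take 2.0 kcal/mol. That count is mostly of cycloadditions, though, and a whole class of any kind can lie outside its margin, often at about 15 kcal/mol. Set apart as this class, 63 counted steps show a median correction of +19.5 kcal/mol, with +18.5 kcal/mol to +20.3 kcal/mol for four in five; this step's own correction lies inside that range. To estimate the reaction energy in free energy of a further step of this class, add 19.5 kcal/mol to its electronic reaction energy and allow 1.0 kcal/mol, that range's farthest reach from its median; a margin here is on the correction alone, not on the reaction energy's own accuracy. Here the rule by the count of molecules yields -80.4 kcal/mol and the calculation -78.7 kcal/mol: a gap of 1.7 kcal/mol, inside that rule's margin of 2.0 kcal/mol. The class's rule, worked likewise: -98.5 kcal/mol plus 19.5 kcal/mol gives -79.0 kcal/mol, 0.3 kcal/mol from the computed -78.7 kcal/mol, inside the class's margin of 1.0 kcal/mol; here the class's rule comes nearer.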